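At the reactant end of the path stand two molecules, `[N-]=[N+]=Nc1ccc([N+](=O)[O-])cc1` and `N#C/C=C/C#N`. Their labelled atoms carry the whole step: `O=[N+]([O-])c1ccc([N:3]=[N+:9]=[N-:5])cc1.N#C/[CH:2]=[CH:1]/C#N>>N#C[C@H:2]1[N:3](c2ccc([N+](=O)[O-])cc2)[N:9]=[N:5][C@@H:1]1C#N`.

As drawn, from left to right, this step is a 1,3-dipolar cycloaddition of an azide to an alkene.

The azide is a chain of three nitrogens. N3 is bonded to an aromatic ring that has a nitro group at the para position, N9 in the middle has a formal positive charge, and N5 at the end of the chain has a formal negative charge. The alkene has C2 and C1 joined by a double bond, and each of these carbons bears one cyano group.

Two bonds form: N3-C2 and N5-C1. N3 is the nitrogen that carries the ring, and C2 is its partner; N5 is the free end of the chain, and C1 is its partner. The drawn product holds a ring of five atoms, N3, N9, N5, C1 and C2. In the drawing N3-N9 drops to a single bond and C2-C1 drops to a single bond. No bond breaks outright, and every atom of the two molecules ends up in the one product molecule. The nitro group, the aromatic ring and both cyano groups stand the same on both sides of the drawing.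

For what comes next, the bond orders are of Wiberg's kind, in the IAO basis. Unless something else is named, an energy here is an electronic energy at B3LYP-D3(BJ)/def2-SVP in the gas phase and a barrier is counted from the complex of the two partners.

The atoms to watch are N3 and C2, and N5 and C1. 2% into the stretch of the path in which the bonds change, the electronic energy at B3LYP-D3(BJ)/def2-SVP in the gas phase stands at 10.1 kcal/mol above the complex of the two partners; N3-C2 is 2.48 Å long (bond order 0.06), N5-C1 is 2.65 Å long (0.05).

Where does the transition state lie? 52% of the stretch of the path in which the bonds change lies before the transition state.

How high does the transition state stand? The climb comes out as a 22.9 kcal/mol barrier in electronic energy above the complex of the two partners at B3LYP-D3(BJ)/def2-SVP in the gas phase. Beside it stands a 26.1 kcal/mol barrier in electronic energy above the complex of the two partners at ωB97M-V/def2-TZVP//B3LYP-D3(BJ)/def2-SVP in the gas phase.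

How far have the two forming bonds come by then? Early or late is judged here by the bond orders: on average the two forming bonds have come 42% of their way at the transition state (early under 40%, late over 60%), which makes it central; the place on the way, in per cent of the stretch, is a second measure.

Do N3-C2 and N5-C1 change together or one after the other? Along the path N5-C1 and N3-C2 change together. In numbers, N3-C2 reaches half of its change at 59% of the stretch of the path in which the bonds change, and N5-C1 reaches half of its change at 58% of that stretch.

Back to N3-C2 and N5-C1 once more. 76% into the stretch of the path in which the bonds change, the electronic energy at B3LYP-D3(BJ)/def2-SVP in the gas phase stands at 15.2 kcal/mol above the complex of the two partners; N3-C2 is 1.78 Å long (bond order 0.69), N5-C1 is 1.83 Å long (0.70). The point at 76% of that stretch is not the path's end: its energy stands 22.9 kcal/mol above the minimum at the product end of the path. The step has a reaction energy that comes to -7.7 kcal/mol in electronic energy between the minima at the two ends of the path at B3LYP-D3(BJ)/def2-SVP in the gas phase.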